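`CC[C:7](C)=[N+:6]=[N-:4].C/[CH:9]=[CH:8]\OC(F)(F)F`

Two bonds have to be made, C7-C8 and N4-C9, in `CC[C:7](C)=[N+:6]=[N-:4].C/[CH:9]=[CH:8]\OC(F)(F)F>>CC[C@:7]1(C)[N:6]=[N:4][C@H:9](C)[C@@H:8]1OC(F)(F)F`. Nothing is drawn as breaking. C7-N6 drops to a single bond. C8-C9 drops to a single bond. The step drawn here, read from left to right, is a 1,3-dipolar cycloaddition of a diazo compound to an alkene. C7 carries a methyl and an ethyl group. C8 carries the oxygen of the trifluoromethoxy group, and C9 carries a methyl group. The product closes a ring of five atoms: C7, N6, N4, C9 and C8.

I hold on to one set of structures. The saddle point and the minima on both sides are optimised at B3LYP-D3(BJ)/def2-SVP, and at the saddle point the reacting atoms form a ring of five atoms. Every other level is a single point on those geometries. Two questions stand open. How high is the barrier at the level of the geometry? How far from that number does each other level lie?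

I need an energy now, and I fix the convention: energies are given in electronic energy at B3LYP-D3(BJ)/def2-SVP in the gas phase and a barrier is counted from the separated molecules, unless something else is named. The step has a barrier that comes to 9.6 kcal/mol above the separated molecules, in electronic energy at B3LYP-D3(BJ)/def2-SVP in the gas phase.

Now the other levels, one functional after another, and within each one basis set after another. The first single point brings a barrier that comes to 13.0 kcal/mol above the separated molecules, in electronic energy at B3LYP-D3(BJ)/def2-TZVP//B3LYP-D3(BJ)/def2-SVP in the gas phase. The second brings a barrier that comes to 11.0 kcal/mol above the separated molecules, in electronic energy at M06-2X/6-31G(d)//B3LYP-D3(BJ)/def2-SVP in the gas phase. The remaining three share one functional, and I take them by basis set. I write down a barrier that comes to 12.5 kcal/mol above the separated molecules, in electronic energy at ωB97X-D/def2-SVP//B3LYP-D3(BJ)/def2-SVP in the gas phase. Then comes a barrier that comes to 12.7 kcal/mol above the separated molecules, in electronic energy at ωB97X-D/6-311+G(d,p)//B3LYP-D3(BJ)/def2-SVP in the gas phase. The last of them brings a barrier that comes to 15.8 kcal/mol above the separated molecules, in electronic energy at ωB97X-D/def2-TZVP//B3LYP-D3(BJ)/def2-SVP in the gas phase.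

The other end of the step comes next. The calculation has a reaction energy of -36.4 kcal/mol between the separate, relaxed molecules of the two sides, in electronic energy at B3LYP-D3(BJ)/def2-SVP in the gas phase. The same minima carry a reaction energy of -30.8 kcal/mol between the separate, relaxed molecules of the two sides, in electronic energy at B3LYP-D3(BJ)/def2-TZVP//B3LYP-D3(BJ)/def2-SVP in the gas phase. Then comes a reaction energy of -46.0 kcal/mol between the separate, relaxed molecules of the two sides, in electronic energy at M06-2X/6-31G(d)//B3LYP-D3(BJ)/def2-SVP in the gas phase. Next I note a reaction energy of -43.9 kcal/mol between the separate, relaxed molecules of the two sides, in electronic energy at ωB97X-D/def2-SVP//B3LYP-D3(BJ)/def2-SVP in the gas phase. Beside it I write a reaction energy of -43.0 kcal/mol between the separate, relaxed molecules of the two sides, in electronic energy at ωB97X-D/6-311+G(d,p)//B3LYP-D3(BJ)/def2-SVP in the gas phase. I close this list with a reaction energy of -39.1 kcal/mol between the separate, relaxed molecules of the two sides, in electronic energy at ωB97X-D/def2-TZVP//B3LYP-D3(BJ)/def2-SVP in the gas phase.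

Now I go back to the barrier and take the shifts, in the same order of levels. Taking them in turn, set against B3LYP-D3(BJ)/def2-SVP, B3LYP-D3(BJ)/def2-TZVP//B3LYP-D3(BJ)/def2-SVP raises the barrier, counted from the separated molecules, by 3.4 kcal/mol; both barriers are in electronic energy in the gas phase. Then, set against B3LYP-D3(BJ)/def2-SVP, M06-2X/6-31G(d)//B3LYP-D3(BJ)/def2-SVP raises the barrier, counted from the separated molecules, by 1.4 kcal/mol; both barriers are in electronic energy in the gas phase. In the third case, set against B3LYP-D3(BJ)/def2-SVP, ωB97X-D/def2-SVP//B3LYP-D3(BJ)/def2-SVP raises the barrier, counted from the separated molecules, by 2.9 kcal/mol; both barriers are in electronic energy in the gas phase. In the fourth case, set against B3LYP-D3(BJ)/def2-SVP, ωB97X-D/6-311+G(d,p)//B3LYP-D3(BJ)/def2-SVP raises the barrier, counted from the separated molecules, by 3.1 kcal/mol; both barriers are in electronic energy in the gas phase. In the fifth case, set against B3LYP-D3(BJ)/def2-SVP, ωB97X-D/def2-TZVP//B3LYP-D3(BJ)/def2-SVP raises the barrier, counted from the separated molecules, by 6.2 kcal/mol; both barriers are in electronic energy in the gas phase.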